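Let's begin at the reactant end of the path, where every bond is still as drawn, with this molecule: `CC(/C=N/c1ccncc1)=[N+]=[N-]`. Take a moment over it. Here is the step with the reacting atoms labelled: `C[C:6](/[CH:8]=[N:5]/c1ccncc1)=[N+:3]=[N-:7]>>C[c:6]1[cH:8][n:5](-c2ccncc2)[n:7][n:3]1`. The step drawn here, read from left to right, is a ring closure of an alpha-diazoimine to a 1,2,3-triazole.

What do you see on the left? You see a chain of three atoms, C6, N3 and N7, with a formal positive charge on N3 and a formal negative charge on N7 at the open end. C6 carries a methyl group and is joined to C8. C8 holds a hydrogen and is double-bonded to N5, and N5 carries the pyridine ring, attached through the carbon opposite the ring nitrogen.

And on the right? The right side holds a five-membered ring with three nitrogens and two carbons. Walk round it with me: C6, N3, N7, N5, C8, and back to C6. The methyl group is still on C6 and the pyridine ring is still on N5. Which bond closes the ring? N5-N7 forms, and no bond breaks.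

For the other bonds you need a convention: the charges are IAO charges and the bond orders are of Wiberg's kind, in the IAO basis. In these computed orders, C8-C6 goes up, while N5-C8 and N3-N7 go down.

So what is there to settle as we walk along the path? Where does the transition state lie? How high is it? How far along does N5-N7 go through its change? And where do the two ends of the path stand against each other?

For the energies you need a yardstick too. Unless something else is named, an energy here is an electronic energy at B3LYP-D3(BJ)/def2-SVP in the gas phase, and a barrier is counted from the minimum at the reactant end of the path.

Now step onto the path and keep your eye on N5 and N7, the pair that has to bond. At 25% of the stretch of the path in which the bonds change the electronic energy at B3LYP-D3(BJ)/def2-SVP in the gas phase is 6.8 kcal/mol above the minimum at the reactant end of the path, with N5-N7 at 2.33 Å (bond order 0.27).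

Stay with that pair and ask where the top of the climb is. The transition state lies at 30% of the stretch of the path in which the bonds change. Judged by how far the bond changes have come, the transition state is early.

How high is that top? The calculation gives a 6.9 kcal/mol barrier in electronic energy above the minimum at the reactant end of the path at B3LYP-D3(BJ)/def2-SVP in the gas phase. Beside it stands a 9.1 kcal/mol barrier in electronic energy above the minimum at the reactant end of the path at ωB97M-V/def2-TZVP//B3LYP-D3(BJ)/def2-SVP in the gas phase.

What shape does the path have? The path runs in one stage.

And where along the stretch does the new bond pass the middle of its change? N5-N7 reaches half of its change at 63% of the stretch of the path in which the bonds change.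

Now look once more at the gap between N5 and N7, this time toward the close of the stretch. At 96% of the stretch of the path in which the bonds change the electronic energy at B3LYP-D3(BJ)/def2-SVP in the gas phase is 10.7 kcal/mol below the minimum at the reactant end of the path, with N5-N7 at 1.46 Å (bond order 1.10). At 96% of that stretch the path is not yet at its end: the energy there lies 9.1 kcal/mol above the minimum at the product end of the path. The step as a whole has a -19.8 kcal/mol reaction energy in electronic energy between the minima at the two ends of the path at B3LYP-D3(BJ)/def2-SVP in the gas phase.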